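The bonds that have to be made and broken are named by the atom labels of the reaction as drawn, `CN(C)C(=O)[CH:4]=[N+:6]=[N-:1].COC(=O)[C:8]#[C:2]C(F)(F)F>>COC(=O)[C:8]1=[C:2](C(F)(F)F)[C@H:4](C(=O)N(C)C)[N:6]=[N:1]1`.

The step drawn here, read from left to right, is a 1,3-dipolar cycloaddition of a diazo compound to an alkyne.

The diazo compound, `CN(C)C(=O)[CH:4]=[N+:6]=[N-:1]`, offers a chain of three reacting atoms: C4, N6 and N1. C4 carries one hydrogen and the carbonyl carbon of a dimethylamide group, and it is drawn with a double bond to N6. N6 bears a formal positive charge. The terminal atom, N1, bears a formal negative charge and is joined to N6 by a double bond in this drawing. The alkyne, `COC(=O)[C:8]#[C:2]C(F)(F)F`, offers two reacting atoms, C8 and C2, joined by a triple bond. C8 carries a methyl ester group through its carbonyl carbon, and C2 carries a trifluoromethyl group, so neither alkyne carbon bears a hydrogen.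

Two bonds form. The new bond C4-C2 joins the diazo carbon to the alkyne carbon with the trifluoromethyl group, and the new bond N1-C8 joins the terminal nitrogen to the alkyne carbon with the ester group. No bond breaks outright as drawn. C4-N6 drops to a single bond, and C2-C8 is drawn as a double bond in place of the triple bond. The nitrogen-nitrogen link is drawn double on both sides of the arrow.

The product, `COC(=O)[C:8]1=[C:2](C(F)(F)F)[C@H:4](C(=O)N(C)C)[N:6]=[N:1]1`, is neutral and holds a new ring of five atoms. C4 is now a ring carbon with four different neighbours: its hydrogen, the amide carbonyl carbon, C2 and N6.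

Both barriers are electronic energies in the gas phase, counted from the separated molecules, on geometries from B3LYP-D3(BJ)/def2-SVP. 4.8 kcal/mol at B3LYP-D3(BJ)/def2-SVP, 9.2 kcal/mol at B3LYP-D3(BJ)/def2-TZVP: this step's barrier moves by +4.4 kcal/mol between the two. For that change the class's median is +2.8 kcal/mol over 226 steps computed alike; eight of ten lie between +1.8 kcal/mol and +4.6 kcal/mol; this step lies inside that span. A next step of this class computed alike: its barrier at B3LYP-D3(BJ)/def2-SVP plus the class's median, give or take 1.8 kcal/mol, is what to expect at B3LYP-D3(BJ)/def2-TZVP: it held in eight of ten or more of these steps. For this step the sum is 7.6 kcal/mol and the barrier at B3LYP-D3(BJ)/def2-TZVP 9.2 kcal/mol: 1.6 kcal/mol apart, within the allowance.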